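`[H]/N=[C:7](/ON)[C:8](=[O:9])[NH:3]N`

The bonds to be made and broken lie among N3, C7, C8 and O9 in the reaction as drawn, `[H]/N=[C:7](/ON)[C:8](=[O:9])[NH:3]N>>[O+:9]#[C-:8].[H]/N=[C:7](/ON)[NH:3]N`. Sorted by what happens to the bonds, this step stands with steps that start from one molecule, from a public data set, recomputed at one level, in which likewise a carbon-nitrogen bond forms, a carbon-carbon bond breaks, a carbon-nitrogen bond breaks and a carbon-oxygen double bond becomes a triple bond. Membership goes by the changing bonds and by which of them share an atom, not by what else the molecule bears; the largest member has 10 non-hydrogen atoms.

The reactant is a single open-chain molecule built on the C7-C8 bond. C7 carries an imine nitrogen, joined to it by a double bond and bearing one hydrogen, and an aminooxy group, whose oxygen is bonded to C7 and whose terminal nitrogen is an amino nitrogen. C8 is a carbonyl carbon, double-bonded to O9 and single-bonded to N3. N3 bears one hydrogen and a terminal amino group, which makes the C8 end of the molecule a hydrazide. In this one step N3-C7 forms, C8-C7 and N3-C8 break, and C8-O9 rises to a triple bond. At the saddle point N3, C7 and C8 form a ring, and O9 lies outside it. Two molecules result. One is carbon monoxide, which consists of C8 and O9 alone, with a formal negative charge on C8 and a formal positive charge on O9. In the other, the new bond joins C7 directly to N3. C7 now bears the imine nitrogen, the aminooxy oxygen and N3, and N3 now bears C7, its hydrogen and its amino group.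

One level throughout, B3LYP-D3(BJ)/def2-SVP, geometries and harmonic frequencies included; 298.15 K, an ideal gas at 1 atm; in this class one molecule passes through the saddle point; each barrier is taken from the minimum at the reactant end of the path. Three terms lead from the electronic barrier to the free energy of activation: zero-point energy, thermal enthalpy, and minus the temperature times the entropy, each as a change. This step's barrier: 90.3 kcal/mol in electronic energy, 87.1 kcal/mol in free energy; the correction is -3.2 kcal/mol. Over 61 counted steps of the class: a median correction of -2.4 kcal/mol, -3.4 kcal/mol to -1.4 kcal/mol for four in five; this step's correction lies inside that range. A margin of 1.0 kcal/mol around the electronic barrier less 2.4 kcal/mol took in at least four in five of these steps: keep it for a further step. Applied here the rule yields 87.9 kcal/mol, the calculation 87.1 kcal/mol; that leaves 0.8 kcal/mol, which is inside the margin.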